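The forecaster's first thought on seeing `Fc1ccc2c(c1)C[C@@H]([OH:9])C[C@@H](c1ccccc1)N2.CC(C)[C:2](=O)[n+:1]1ccc(N2CCCC2)cc1.CC(=O)[O-:7]>>CC(C)[C:2](=O)[O:9][C@@H]1Cc2cc(F)ccc2N[C@H](c2ccccc2)C1.CC(=O)[OH:7].c1c[n:1]ccc1N1CCCC1` was that O9 would attack C2 of the isobutyryl pyrrolidinopyridinium and that the acetate would take H9. The change drawn is an acyl transfer from an acyl pyridinium ion to an alcohol, with a carboxylate taking the proton. The drawn products show what changes: C2-N1 breaks, O9-H9 breaks, O9-C2 forms and H9-O7 forms. In the product the ester group stands on the ring carbon that bore the hydroxyl group, and the pyridine ring leaves as a neutral molecule. The forecaster was given the drawings, the changing bonds, the method and the questions, and no number.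

In the gas phase the forecaster pictured a tight ion pair, with the acetate held close to the cation by electrostatics. Reorganising that pair should cost some energy because the charge would have to stay paired while the alcohol came in. The isopropyl group and the flexible seven-membered ring should each slow the approach. The forecaster argued that donation from the pyrrolidine ring would make the cation a poorer electrophile and a poorer leaving group. On the other side, the forecaster reasoned that neutralising the charges would supply a strong driving force as the proton moved to the acetate. The forecaster judged the barrier by weighing these points against each other.

The forecaster reasoned that C2-N1 should be stretched but unbroken because the leaving group would go mainly once the oxygen had bonded. The forecaster argued that the acetate would be a strong base in the gas phase. The forecaster also reasoned that the alcohol proton would grow more acidic as O9 gave electron density to C2. The forecaster expected O9-H9 to be stretched until the proton was close to shared between the two oxygens and leaning toward the acetate.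

Now the calculation. The origin of both geometries and energies is a neural network potential, OrbMol v2. The potential aims to copy ωB97M-V/def2-TZVPD. Every electronic energy holds a correction from a small network trained on similar steps at the potential's target DFT level. Barriers are counted from the minimum on the reactant side, in gas-phase electronic energy; at the start of the path the molecules form one complex.

The step comes out with an 11.0 kcal/mol barrier; the blind forecast of 11.0 kcal/mol for the barrier proved right to the printed digit. For the energy balance of the step, the computation returns an energy change of -18.1 kcal/mol between the path's two minima, where the products stay together as one complex. The start is one located arrangement of the partners, in one conformer, which need not be the lowest.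

The bond to the ring nitrogen shows C2-N1 of length 1.46 Å at the path's reactant end. Next comes a C2-N1 distance of 1.55 Å in the transition structure, and the forecast of 1.65 Å for C2-N1 proved 0.10 Å too long.

The new ester link appears with O9-C2 at 1.85 Å in the transition state and an O9-C2 distance of 1.36 Å at the path's product end. The new bond to the acetate oxygen appears with H9-O7 at 1.22 Å at the saddle point and an H9-O7 distance of 0.98 Å at the path's end.

GFN2-xTB yielded the Wiberg bond orders. The bonds being made show O9-C2 with a bond order of 0.42 at the saddle point and H9-O7 with a bond order of 0.42. The bonds being broken show C2-N1 with a bond order of 0.79 and O9-H9 with a bond order of 0.41.

That leaves the alcohol proton, with O9-H9 of length 1.00 Å at the path's reactant end and an O9-H9 distance of 1.20 Å at the saddle. The forecast of 1.25 Å for O9-H9 proved 0.05 Å too long. Electronic energies hold no zero-point energy, and a hydrogen moves in this step. The path ends with the pyridine off the carbon, and a shallow adduct in between cannot be ruled out at the reference level.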